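Which bonds have to be made and broken, and what stands at the reacting atoms, in `C/[N:9]=[C:3](\C)[O:5][C:7](=O)c1cccnc1>>C[N:9]([C:3](C)=[O:5])[C:7](=O)c1cccnc1`?

The step drawn here, read from left to right, is a Mumm rearrangement.

N9-C7 has to be made and O5-C7 has to be broken. The reactant is built around C3, which carries a methyl group, a double bond to N9 and a single bond to O5. N9 carries a methyl group of its own and has no bond to C7. O5 links C3 to C7. C7 is a carbonyl carbon: it bears a doubly bonded oxygen and a pyridine ring, joined through the ring carbon once removed from the ring nitrogen. The product is an imide, in which N9 has three carbon neighbours: its methyl group, C3 and C7. C3 is now the carbonyl carbon of an acetyl group, with O5 as its oxygen, and C7 is the carbonyl carbon of the pyridine-bearing acyl group. C7 passes from O5 to N9, which leaves O5 bound to C3 alone. C3-O5 rises to a double bond and C3-N9 drops to a single bond. Reactant and product are isomers, and neither carries a formal charge.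

The energies are electronic, in the gas phase; the geometries come from B3LYP-D3(BJ)/def2-SVP and stay the same at both levels; each reaction energy is taken between the reactant and the product, each at its lowest located minimum.

For this step the calculation gives a reaction energy of -16.1 kcal/mol at B3LYP-D3(BJ)/def2-SVP and of -14.3 kcal/mol at ωB97M-V/def2-TZVP; that is a shift of +1.8 kcal/mol.

For this class (147 counted steps), the median shift is +2.3 kcal/mol, with eight of ten between +1.5 kcal/mol and +3.1 kcal/mol; this step, one of those counted, lies inside that span.

For a further step of this class, the reaction energy at ωB97M-V/def2-TZVP is estimated as the one at B3LYP-D3(BJ)/def2-SVP plus 2.3 kcal/mol, allowing 0.8 kcal/mol (how far the span above reaches from its median); such a margin covers the move from one level to the other and says nothing of the error left at the second.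

Applied to this step, the rule turns -16.1 kcal/mol into -13.8 kcal/mol (plus 2.3 kcal/mol); at ωB97M-V/def2-TZVP the calculation gives -14.3 kcal/mol; the difference, 0.5 kcal/mol, is inside the margin.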